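In `COC(=O)C[C:6]#[N+:2][CH-:5][C:7](C(F)(F)F)=[CH2:8]>>COC(=O)C[C:6]1=[N:2][CH:5]=[C:7](C(F)(F)F)[CH2:8]1`, C6 carries a methylene group bearing the methyl ester and is triply bonded to N2, which holds the formal positive charge. N2 is joined to C5, a carbon with one hydrogen and the formal negative charge. C5 is joined to C7, which carries the trifluoromethyl group and is double-bonded to the methylene end C8. The new bond is C6-C8, and it closes a ring. The product contains a five-membered ring of one nitrogen atom and four carbon atoms. C5-C7 rises to a double bond and C7-C8 drops to a single bond. C6-N2 is drawn triple on the left and double on the right. The formal charges on N2 and C5 are absent from the product.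

As drawn, from left to right, this step is a 1,5-electrocyclisation of a C-vinyl nitrile ylide.

How high is the barrier of this step, and how many numbers does one saddle point carry? Which kinds of energy move that number, and in which direction?

What follows is electronic energy at ωB97M-V/def2-TZVP on geometries from B3LYP-D3(BJ)/def2-SVP in the gas phase, with each barrier counted from the reactant at its lowest located minimum, wherever nothing else is named. The closure of C6-C8 faces a barrier of 10.3 kcal/mol at ωB97M-V/def2-TZVP//B3LYP-D3(BJ)/def2-SVP in the gas phase, in electronic energy, above the reactant at its lowest located minimum. Zero-point energy enters next, and the step has a barrier of 10.1 kcal/mol at ωB97M-V/def2-TZVP//B3LYP-D3(BJ)/def2-SVP in the gas phase, in electronic energy with zero-point energy, above the reactant at its lowest located minimum. At B3LYP-D3(BJ)/def2-SVP in the gas phase, electronic energy with zero-point energy in place of electronic energy moves the barrier, counted from the reactant at its lowest located minimum, by 0.2 kcal/mol: the two values count as about the same.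

The enthalpy comes after that. The enthalpy of activation is the enthalpy difference between the transition state and the reactant, which includes the thermal energy of each and a pressure-volume term. In these terms the step has a barrier of 9.4 kcal/mol at ωB97M-V/def2-TZVP//B3LYP-D3(BJ)/def2-SVP in the gas phase, in enthalpy, above the reactant at its lowest located minimum.

The harmonic free energy comes next, with a barrier of 11.6 kcal/mol at ωB97M-V/def2-TZVP//B3LYP-D3(BJ)/def2-SVP in the gas phase, in free energy (harmonic, 1 atm), above the reactant at its lowest located minimum for the step. At B3LYP-D3(BJ)/def2-SVP in the gas phase, free energy (harmonic, 1 atm) in place of electronic energy raises the barrier, counted from the reactant at its lowest located minimum, by 1.3 kcal/mol. The treatment of the low modes after Grimme gives a barrier of 10.9 kcal/mol at ωB97M-V/def2-TZVP//B3LYP-D3(BJ)/def2-SVP in the gas phase, in free energy (low modes after Grimme, 1 atm), above the reactant at its lowest located minimum. At B3LYP-D3(BJ)/def2-SVP in the gas phase, free energy (low modes after Grimme, 1 atm) in place of electronic energy moves the barrier, counted from the reactant at its lowest located minimum, by 0.6 kcal/mol: the two values count as about the same.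

The standard state closes the series. The harmonic treatment now shows a barrier of 11.6 kcal/mol at ωB97M-V/def2-TZVP//B3LYP-D3(BJ)/def2-SVP in the gas phase, in free energy (harmonic, 1 M), above the reactant at its lowest located minimum. With the low modes after Grimme, the step has a barrier of 10.9 kcal/mol at ωB97M-V/def2-TZVP//B3LYP-D3(BJ)/def2-SVP in the gas phase, in free energy (low modes after Grimme, 1 M), above the reactant at its lowest located minimum.

Where does the step lead? The path ends in a -52.5 kcal/mol reaction energy at ωB97M-V/def2-TZVP//B3LYP-D3(BJ)/def2-SVP in the gas phase, in electronic energy, between the minima at the two ends of the path. The path also carries a -44.0 kcal/mol reaction energy at B3LYP-D3(BJ)/def2-SVP in the gas phase, in electronic energy, between the minima at the two ends of the path.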